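`c1ccc([C:1](/[CH:7]=[CH:2]\[CH:8]=[CH2:6])=[CH2:4])cc1`

Start from the drawing. All four members are one open chain of six carbons, C4, C1, C7, C2, C8, C6, with three double bonds drawn at C1-C4, C2-C7 and C6-C8. The phenyl member shows it in full: `c1ccc([C:1](/[CH:7]=[CH:2]\[CH:8]=[CH2:6])=[CH2:4])cc1>>c1ccc([C:1]2=[CH:7][CH:2]=[CH:8][CH2:6][CH2:4]2)cc1`. The two methylene ends are C4 and C6. C6-C4 forms, and that closes a six-membered ring. Along with it C1-C4 drops to a single bond, C6-C8 drops to a single bond and C2-C7 drops to a single bond, while C7-C1 rises to a double bond and C8-C2 rises to a double bond. The product is a cyclohexadiene with two neighbouring methylene carbons.

What varies is the group on C1. C1 is not one of the two atoms that join. It is the direct neighbour of C4, and it keeps the same neighbours on both sides of the arrow. The four reactants, in the order I want to keep them: phenyl `[CH2:6]=[CH:8]/[CH:2]=[CH:7]\[C:1](=[CH2:4])c1ccccc1`, trifluoromethyl `[CH2:6]=[CH:8]/[CH:2]=[CH:7]\[C:1](=[CH2:4])C(F)(F)F`, methyl `[CH2:6]=[CH:8]/[CH:2]=[CH:7]\[C:1](=[CH2:4])C`, chloro `[CH2:6]=[CH:8]/[CH:2]=[CH:7]\[C:1](=[CH2:4])Cl`. As drawn, three of the groups are attached to C1 through carbon and one through chlorine. Only the phenyl group brings double bonds of its own next to the chain. C6, at the other end, carries only hydrogens in every member.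

Now what one would expect before any number. The forecaster reasoned that a group on C1 acts through how well it steadies the cyclic array of six electrons at the saddle point. It thought that phenyl would do this best by spreading the shifting density at C1 into its own ring, and that phenyl should stay conjugated with the chain all the way through. That member should then have the smallest barrier. The forecaster argued that the trifluoromethyl group would pull density out of C1 with nothing pushed back, and it expected this member to come second. Chlorine was expected to pull as well, but the forecaster thought that its lone pairs would give part of the density back, which should put it third. The forecaster judged that methyl would be a weak donor with no conjugation to offer, and it expected the methyl member to have the largest barrier.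

Convention for the energies, to be noted once: what follows is electronic energy at ωB97M-V/def2-TZVP on geometries from B3LYP-D3(BJ)/def2-SVP in the gas phase wherever nothing else is named, with each barrier counted from the reactant at its lowest located minimum.

Ranking of the four: the blind forecast that the barriers would rise in the order the phenyl member, the trifluoromethyl member, the chloro member and the methyl member does not hold: in rising order of the barrier in electronic energy above the reactant at its lowest located minimum at ωB97M-V/def2-TZVP//B3LYP-D3(BJ)/def2-SVP in the gas phase: the trifluoromethyl member, 25.5 kcal/mol; the chloro member, 26.9 kcal/mol, and the phenyl member, 27.1 kcal/mol, about the same; the methyl member, 29.0 kcal/mol. The spread over the series comes out as a range of 3.5 kcal/mol between the lowest and the highest value of the barrier in electronic energy above the reactant at its lowest located minimum at ωB97M-V/def2-TZVP//B3LYP-D3(BJ)/def2-SVP in the gas phase in the series.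

Where the saddle point lies along the path is quickly noted: the transition state is central in all four members.

Next, the charges on the two joining carbons. Definition for my notes: by bond order is meant the Wiberg bond order in the IAO basis, by charge the IAO charge, at B3LYP-D3(BJ)/def2-SVP. The phenyl member has a charge of -0.27 e on C6 at the transition state of the phenyl member and a charge of -0.27 e on C4. With the trifluoromethyl group the calculation finds a charge of -0.27 e on C6 at the transition state of the trifluoromethyl member and a charge of -0.26 e on C4. The methyl case carries a charge of -0.27 e on C6 at the transition state of the methyl member and a charge of -0.28 e on C4. For chloro the optimised structure has a charge of -0.26 e on C6 at the transition state of the chloro member and a charge of -0.29 e on C4.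

Last quantity to check is the energy of ring closure itself. The four values stand, in rising order of the reaction energy in electronic energy between the separate, relaxed molecules of the two sides at ωB97M-V/def2-TZVP//B3LYP-D3(BJ)/def2-SVP in the gas phase: the trifluoromethyl member, -25.9 kcal/mol; the chloro member, -24.0 kcal/mol; the methyl member, -22.7 kcal/mol, and the phenyl member, -22.6 kcal/mol, about the same. Does the reaction energy go along with the barrier here?

Among the four members, in every pair that differs in both, the lower barrier in electronic energy above the reactant at its lowest located minimum at ωB97M-V/def2-TZVP//B3LYP-D3(BJ)/def2-SVP in the gas phase goes with the lower reaction energy between the separate, relaxed molecules of the two sides; in one further pair the barrier differs though the reaction energy does not.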